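`Fc1ccccc1[C:6]1=[C:2](Cl)[C@@H:3]2CC[C@H:5]1[C:7]2=[O:9]`

A chlorine on C2 and a fluorophenyl ring on C6, its fluorine ortho to the point of attachment, stand next to the reacting carbons C3 and C5 in the reaction as drawn: `Fc1ccccc1[C:6]1=[C:2](Cl)[C@@H:3]2CC[C@H:5]1[C:7]2=[O:9]>>[O+:9]#[C-:7].Fc1ccccc1[C:6]1=[CH:5]CC[CH:3]=[C:2]1Cl`.

The step drawn here, read from left to right, is a cheletropic loss of carbon monoxide from a cyclic ketone to a diene.

The reactant is a bicyclic ketone. Its six-membered ring runs through C2, C3, two methylene carbons, C5 and C6, and the carbonyl carbon C7 spans that ring as a one-atom bridge between C3 and C5. Each of C3 and C5 carries one hydrogen. The products are carbon monoxide, made up of C7 and O9, and a six-membered ring with two carbon-carbon double bonds. C3-C7 breaks, and C5-C7 breaks. C3-C2 rises to a double bond, and C6-C5 rises to a double bond. C2-C6, the carbon-carbon double bond of the ketone, drops to a single bond. C7-O9 is drawn double in the ketone and triple in carbon monoxide, where O9 has a formal positive charge and C7 a formal negative charge. In the diene, C2 and C6 are the inner carbons, and C3 and C5 are the outer ones, the two carbons that held C7.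

The zero of every barrier is the reactant at its lowest located minimum; a solvent model enters by single points alone, on the geometries optimised in the gas phase; all barriers rest on electronic energies from B3LYP-D3(BJ)/def2-SVP. In the gas phase this step's barrier is 37.1 kcal/mol; in a conductor-like polarizable continuum model of acetonitrile it is 38.0 kcal/mol, a shift of +0.9 kcal/mol with the change of medium. Among the steps counted for the class, 453 in all, eight of ten shifts lie from +1.0 kcal/mol to +2.4 kcal/mol, around a median of +1.9 kcal/mol; this step belongs to those counted and lies below that span. Where a further step of this class comes in, to get the barrier in the conductor-like model of acetonitrile, add 1.9 kcal/mol to the one in the gas phase; the margin on that is 0.9 kcal/mol, the farthest that the span runs from its median; what the margin covers is the shift's spread among the counted steps, not a model's error. Carried out on this step, the rule gives 37.1 kcal/mol plus 1.9 kcal/mol, that is 39.0 kcal/mol, beside 38.0 kcal/mol computed in the conductor-like model of acetonitrile, and that leaves 1.0 kcal/mol, outside the margin; the barrier in the gas phase, left as it is, lies 0.9 kcal/mol from the value computed in the conductor-like model of acetonitrile: nearer than the rule's estimate.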